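Three bonds have to break and one has to form in `CC(=O)Oc1cc[c:1](-[c:2]2[n:5][o:8][c:7](=O)[o:3]2)cn1>>CC(=O)Oc1cc[c:1]([N:5]=[C:2]=[O:3])cn1.O=[C:7]=[O:8]`: C1-C2, N5-O8 and C7-O3 are lost, and C1-N5 is the new bond. The starting molecule holds two rings, linked by a single bond from the pyridine carbon C1 to the ring carbon C2. The five-membered ring runs C2, N5, O8, C7, O3 and back to C2, with one nitrogen, two oxygens and two carbons. C2 has N5 and O3 as ring neighbours and carries the pyridine ring as its one substituent. C7 stands between O8 and O3 and bears a carbonyl oxygen outside the ring. N5 and O8 are neighbours, a nitrogen bonded directly to an oxygen. In the six-membered pyridine ring, C1 has two carbon neighbours, each carrying a hydrogen, and the ring nitrogen stands one carbon away from C1. Opposite C1, on the carbon next to the ring nitrogen, stands an acetate ester group, bound through its oxygen. The five-membered ring is gone in the products, and two molecules come out. One is carbon dioxide, made of C7, its carbonyl oxygen and O8, and O8-C7 rises to a double bond. In the other, C1 bears the nitrogen N5, which is doubly bound to C2, and C2-O3 rises to a double bond, giving an isocyanate group. 50 reactions that we have computed ourselves make up a card (the numbers of one class's reactions, counted together) of this reaction's class: each is, as drawn, a loss of carbon dioxide from a dioxazolone to an isocyanate (the Lossen type); without exception they start from a 1,4,2-dioxazol-5-one whose position 3 bears a pyridin-3-yl ring with a group at its own position 6. Measured from the minimum at the reactant end of the path, every barrier here is an electronic energy at ωB97M-V/def2-TZVP//B3LYP-D3(BJ)/def2-SVP in the gas phase. Half of the card's barriers lie under 44.5 kcal/mol, half over it; the middle eight tenths reach from 44.1 kcal/mol to 45.0 kcal/mol. Estimating each member by the median of all the others gives a mean absolute error of 0.3 kcal/mol, and 100% of the members come out within two kcal/mol. This reaction's own estimate, made without it, is 44.5 kcal/mol. This reaction's calculated barrier is 44.3 kcal/mol. Held against the range that eight in ten of the card's barriers fill, this barrier lies inside it. The estimate missed by 0.2 kcal/mol, too high; that is smaller than the card's mean error of 0.3 kcal/mol. At the saddle point, in eight of ten of the card's reactions C1-N5 measures between 2.13 Å and 2.16 Å; the card's estimate is 2.15 Å, the calculated length 2.15 Å; in eight of ten of the card's reactions C1-C2 measures between 1.52 Å and 1.53 Å; the card's estimate is 1.52 Å, the calculated length 1.52 Å; in eight of ten of the card's reactions N5-O8 measures between 1.91 Å and 1.95 Å; the card's estimate is 1.93 Å, the calculated length 1.93 Å; in eight of ten of the card's reactions C7-O3 measures between 2.06 Å and 2.20 Å; the card's estimate is 2.13 Å, the calculated length 2.14 Å.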